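The case concerns `C[N:7](CCC[CH2:1][Br:4])C[C@H](Cn1cc(-c2ccccc2)nn1)NCc1ccccc1Cl>>C[N+:7]1(C[C@H](Cn2cc(-c3ccccc3)nn2)NCc2ccccc2Cl)CCC[CH2:1]1.[Br-:4]`. As drawn, N7 is a tertiary amine nitrogen with three substituents: a methyl group, a chain of four carbons, and a methylene joined to the stereocentre. The chain terminates at C1, a methylene end that carries Br4, and no further substituent stands on C1. The stereocentre bears a second amine nitrogen, which holds a chlorobenzyl group, and a methylene joined to a phenyl-substituted triazole ring. Read left to right, the step is a cyclisation in which an amine expels bromide from its own chain. Two bonds change in this one step: N7-C1 forms and C1-Br4 breaks. C1 is the one atom common to both. The product contains a five-membered ring. Its ring nitrogen carries a formal positive charge, and bromide appears as a separate anion.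

What lengths do N7-C1 and C1-Br4 take at the transition state? How high is the barrier belonging to that structure, and where does the step finish in energy?

The comparison opens with the carbon-bromine bond: the calculation places C1-Br4 at 1.96 Å at the start of the path. The two reacting bonds appear with lengths of 2.08 Å for N7-C1 and 2.47 Å for C1-Br4 in the transition structure. As for the bonding in that structure, GFN2-xTB supplied the bond orders, of Wiberg's kind. The calculation assigns N7-C1 with a bond order of 0.30 in the transition structure, next to C1-Br4 with a bond order of 0.57. In the new ring, the computed structure shows N7-C1 measuring 1.52 Å at the end of the path.

Now the energy. The neural network potential OrbMol v2 yielded both geometries and energies. Gas-phase electronic energy is meant, counted from the minimum on the reactant side, except where stated. The step has a 22.4 kcal/mol barrier. For the whole step, the calculated result is a reaction energy that comes to -11.5 kcal/mol from the first minimum to the last, with the products together as an ion pair. The path was followed from one initial conformer. The potential imitates ωB97M-V/def2-TZVPD.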